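A: Every bond stays in place, and the start and the end share one drawing: `[c:1]1([CH2:2][N:4]([CH3:3])[C:7](=[O:6])[CH2:5][n:9]2sc3c(cccc3)c2=O)[cH:8]cccc1`. The benzisothiazolone ring system, the methylene C5 and the carbonyl C7-O6 all stay as they are on both sides of the step.

B: The moving part is C7-N4, where N4 carries the methyl C3 and the benzyl carbon C2, with C2 joined to the phenyl ring at C1.

A: What happens here is a turn around the carbon-nitrogen bond in a tertiary amide.

B: A forecast came first, made from the drawing and the motion alone. The origin of both energies and geometries is OrbMol v2, a neural network potential.

A: The forecaster saw the moving bond as an amide link and reasoned that the barrier came mainly from losing the overlap between the lone pair of N4 and the carbonyl. The forecaster pictured N4 going pyramidal at the saddle, with that lone pair roughly perpendicular to the carbonyl system. It judged that the electron-withdrawing ring nitrogen on C5 made C7 more electrophilic and raised the barrier a little, while relief of crowding between C5 and the methyl group at the twisted geometry took about as much away, leaving a figure typical of a simple dialkyl amide. The forecaster then noted that the two planar forms differed only in which nitrogen substituent faced O6, with the benzyl carbon C2 beside O6 at the start and the methyl C3 near the heterocycle. It weighed the strain of moving the benzyl group to the C5 side against the attraction between its ring and the flat bicyclic unit, and placed the end only slightly above the start. Finally it reasoned that, with the overlap lost and N4 pyramidal, the axis C7-N4 stretched well beyond its starting length.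

B: Now the calculation. The scale is gas-phase electronic energy, from the starting form, except where stated. The search gave a saddle point 19.2 kcal/mol above the start in electronic energy and a barrier of 18.9 kcal/mol in free energy at 298 K, low modes treated after Grimme. The barrier rests on a single initial conformer.

A: On the barrier in electronic energy the forecaster gave 17.0 kcal/mol, which is 2.2 kcal/mol too low. How does the end stand against the start?

B: The step ends 2.1 kcal/mol above its start in electronic energy. In free energy at 298 K, end minus start is 1.4 kcal/mol. The same saddle leaves a barrier of 17.1 kcal/mol in electronic energy for the way back.

A: For end minus start in electronic energy the forecast was 0.4 kcal/mol, 1.7 kcal/mol too low. Where do the two groups on N4 go?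

B: C2 and C3 trade places: C2 is on the side of O6 in the first minimum, C3 in the second minimum. The torsion O6-C7-N4-C3 moves from about 175° through 66° at the transition state to about -5°. The dihedral angle O6-C7-N4-C2 moves from about 5° through -64° at the saddle point to about -175°. At the saddle point both groups on N4 lean toward O6, one on each face of the carbonyl plane.

A: What happens at the axis and at its two ends?

B: C7-N4 stands at 1.43 Å in the transition structure, against 1.36 Å in the first minimum and 1.36 Å in the second minimum. The sum of the three bond angles at N4 moves from 360° through about 340° in the transition state to 360°. C7-O6 is 1.22 Å in the first minimum, 1.20 Å in the transition structure and 1.21 Å in the second minimum.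

A: On the axis at the transition state the forecaster gave 1.44 Å, which is 0.01 Å too long. What else moves, out along the two arms?

B: A turn about C2-C1 comes with the motion. The torsion angle N4-C2-C1-C8 reads 92° at the saddle point, against about 130° in the first minimum and about 165° in the second minimum. A turn about C7-C5 comes with the motion. The torsion N4-C7-C5-N9 is about 70° in the first minimum, 176° at the saddle and about -175° in the second minimum.

A: Does the C7-N4 turn have a second route?

B: Only one of the two ways over the top was followed.

A: One last line on where all these figures come from. The potential imitates ωB97M-V/def2-TZVPD.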